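Notes on the diimide reduction case. The forecaster got the drawn structures, the list of bonds that change, the level, the medium and the question asked. It saw no number of the calculation: no energy, no length, no bond order.

What it had in front of it: `[NH:9]=[NH:5].C/[N:7]=[CH:2]/c1cccc(Cl)c1>>C[NH:7][CH2:2]c1cccc(Cl)c1.[N:9]#[N:5]`.

As drawn, from left to right, this step is a transfer of two hydrogens from cis-diimide to an imine.

Partner A is `[NH:9]=[NH:5]`, which bears H9, N5, H5 and N9, and partner B is `C/[N:7]=[CH:2]/c1cccc(Cl)c1`, which bears C2 and N7.

Reading the drawing: H9 leaves N9 for C2, and H5 leaves N5 for N7. Two bonds form, H9-C2 and H5-N7, and two break, H9-N9 and N5-H5. C2-N7 drops to a single bond, and N9 and N5 end up as dinitrogen, `[N:9]#[N:5]`, with a triple bond between them. The other product is `C[NH:7][CH2:2]c1cccc(Cl)c1`. Its N7 carries the methyl group, C2 and the former H5, and its C2 carries two hydrogens, N7 and the ring. The chlorine stays at the meta position of that ring, away from the reacting atoms.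

From these structures the forecaster reasoned that building the triple bond of dinitrogen would make the step strongly exothermic. It concluded that the transition state should sit on the reactant side of the path and be early. The forecaster expected N5-H5 to be only mildly stretched at that point and H5-N7 to be still long. It guessed a definite length for each of those two bonds. On the barrier above the complex, the forecaster reasoned that no charge separation should build up along the way. It thought that the polarised imine should lower the barrier somewhat beside a simple alkene. The forecaster guessed one figure for that barrier.

Now to the calculation, starting with energies. One convention covers them: unless something else is named, an energy here is an electronic energy at PBE0-D3(BJ)/def2-TZVP on geometries from B3LYP-D3(BJ)/def2-SVP in the gas phase, and a barrier is counted from the complex of the two partners. The step as a whole comes out with a reaction energy in electronic energy between the minima at the two ends of the path at PBE0-D3(BJ)/def2-TZVP//B3LYP-D3(BJ)/def2-SVP in the gas phase that comes to -62.1 kcal/mol.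

How high is the climb? In the calculation it is a barrier in electronic energy above the complex of the two partners at PBE0-D3(BJ)/def2-TZVP//B3LYP-D3(BJ)/def2-SVP in the gas phase that comes to 3.1 kcal/mol. The blind forecast of 20.0 kcal/mol for the barrier in electronic energy above the complex of the two partners at PBE0-D3(BJ)/def2-TZVP//B3LYP-D3(BJ)/def2-SVP in the gas phase lies 16.9 kcal/mol over the calculated value.

What does the climb spend its energy on? The electronic distortion energy of partner B at B3LYP-D3(BJ)/def2-SVP in the gas phase, 4.5 kcal/mol, is smaller than that of partner A, 11.3 kcal/mol. Set against that stands an electronic interaction energy of -22.2 kcal/mol between the two distorted partners at the transition state at B3LYP-D3(BJ)/def2-SVP in the gas phase. On the orbital side, the gap from the HOMO of partner A to the LUMO of partner B at B3LYP-D3(BJ)/def2-SVP, 5.0 eV, and the gap from the HOMO of partner B to the LUMO of partner A at B3LYP-D3(BJ)/def2-SVP, 5.2 eV, are about the same.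

Next the geometry, and I keep the two hydrogens apart in my head. Start with H5, the one bound for N7. The path has N5-H5 measuring 1.06 Å at the reactant end of the path, and next comes N5-H5 measuring 1.19 Å at the transition state. The forecast of 1.20 Å for N5-H5 is 0.01 Å longer than the calculated value and counts as a hit.

The receiving side of the same hydrogen shows H5-N7 measuring 1.40 Å. The forecast of 1.35 Å for H5-N7 is 0.05 Å shorter than the calculated value and counts as a hit. At the other end of the path stands H5-N7 measuring 1.02 Å at the product end of the path.

Turning to H9, the one bound for C2, the path has H9-N9 measuring 1.06 Å at the reactant end of the path, and next comes H9-N9 measuring 1.14 Å at the transition state. Its receiving side shows H9-C2 measuring 1.71 Å, and the final structure has H9-C2 measuring 1.11 Å at the product end of the path. Side by side on the diimide, N5-H5 at the transition state, 1.19 Å, is longer than H9-N9, 1.14 Å.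

For bond orders I need one more convention: charges are IAO charges and bond orders are Wiberg bond orders in the IAO basis, at B3LYP-D3(BJ)/def2-SVP. How far has each bond come at the top of the climb? The path runs in one stage. Around H5 the calculation has N5-H5 with a bond order of 0.58 at the transition state and H5-N7 with a bond order of 0.33. Around H9 it has H9-N9 with a bond order of 0.71 and H9-C2 with a bond order of 0.18. The two heavy-atom links in the ring of reacting atoms carry N9-N5 with a bond order of 2.21 and C2-N7 with a bond order of 1.51.

Put as progress, N5-H5 stands at 30% of its change in bond order, and H5-N7 stands at 30% of its change in bond order. For the other hydrogen, H9-N9 stands at 19% of its change in bond order, and H9-C2 stands at 17% of its change in bond order. Over all four, the four forming and breaking bonds have made 24% of their change in bond order on average, and the structure has a synchronicity of 0.84 at the transition state.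

The blind forecast that the transition state would be early holds: the transition state is early.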